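The ethyl member: `CC[C:5]([CH:2]=[CH2:6])=[CH2:4].C[C:8]#[C:9]C#N>>CC[C:5]1=[CH:2][CH2:6][C:9](C#N)=[C:8](C)[CH2:4]1`

The methoxy member: `CO[C:5]([CH:2]=[CH2:6])=[CH2:4].C[C:8]#[C:9]C#N>>CO[C:5]1=[CH:2][CH2:6][C:9](C#N)=[C:8](C)[CH2:4]1`

Each of the two reactions drawn here, read from left to right, is a Diels-Alder reaction with an alkyne as the dienophile.

Single change between the two structures: the group on C5. The ethyl member has an ethyl group there, bonded through its methylene carbon; the methoxy member has a methoxy group, bonded through its oxygen. Everything else is common to both reactions. The diene is a four-carbon chain running C6, C2, C5, C4, with a methylene end at C6 and another at C4, and one hydrogen on C2. Its partner is the same alkyne in both: C8 and C9 share the triple bond, C8 carries a methyl group and C9 a cyano group. Two bonds form, C6-C9 and C4-C8, and no bond breaks. C6-C2 drops to a single bond, and so does C5-C4. C2-C5 rises to a double bond. C9-C8 drops to a double bond. C5 gets no new bond of its own: it is an inner carbon of the diene, directly bonded to C4. The changed group therefore sits next to a carbon that gains a bond, not on one. Each product is a ring of six carbons with C6 and C4 as its methylene carbons, carrying the ethyl or methoxy group on C5, the cyano group on C9 and the methyl group on C8.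

The barriers are given in electronic energy, all of them at B3LYP-D3(BJ)/def2-SVP; at 1.0 kcal/mol or less a gap counts as too close to call; both members' barriers are counted from the separated molecules; each structure is the one optimised in the gas phase, with the solvent model added by a single-point calculation.

For the ethyl member the barrier in the gas phase is 16.5 kcal/mol, for the methoxy member it is 17.9 kcal/mol: the ethyl member has the lower barrier, by 1.4 kcal/mol.

The barriers in a conductor-like polarizable continuum model of acetonitrile are 16.0 kcal/mol for the ethyl member and 16.6 kcal/mol for the methoxy member; the gap, 0.6 kcal/mol, is too close to call.

The ethyl member's barrier moves by -0.5 kcal/mol from the gas phase to the conductor-like model of acetonitrile, the methoxy member's by -1.3 kcal/mol: the gap (the methoxy member's barrier less the ethyl member's) goes from +1.4 kcal/mol to +0.6 kcal/mol and so moves by 0.8 kcal/mol.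

For the 195 pairs counted in this class, which 214 reactions make up, a barrier's move has a median size of 0.7 kcal/mol, a gap's move one of 0.5 kcal/mol, and eight of ten gaps move by no more than 0.9 kcal/mol; where the gap is called in the gas phase, in 122 pairs, the order holds in the conductor-like model of acetonitrile in 108, turns in none and is too close to call in 14; the class's count takes in this pair too.

With a further pair of the class in view, what the gap is in the gas phase serves as the estimate in the conductor-like model of acetonitrile, and eight of ten stay within 0.9 kcal/mol of that; against a gap's 0.5 kcal/mol, a barrier's own median move is 0.7 kcal/mol: more, but not twice as much; these numbers leave aside how near the continuum model comes to the truth.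

Worked on this pair: a move of 0.8 kcal/mol, within the allowance of 0.9 kcal/mol; and the order that is called in the gas phase cannot be called in the conductor-like model of acetonitrile.

How often such an estimate holds was counted on some computed cases of the class; for further cases it may hold less often.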